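Two alkenes meet the same ring, `C[c:4]1[n:5][n:1][cH:2][n:11][n:8]1`, a six-membered ring of four nitrogens and two carbons. C4 carries a methyl group and C2 carries a hydrogen. The alkene `[CH2:6]=[CH:3]C(=O)C(F)(F)F` has a trifluoroacetyl group on C3; in `[CH2:3]=[CH2:6]` that position holds a hydrogen, and C6 is a methylene end in both. The trifluoroacetyl member, as drawn, is `C[c:4]1[n:5][n:1][cH:2][n:11][n:8]1.O=C(C(F)(F)F)[CH:3]=[CH2:6]>>C[C@@:4]12[N:5]=[N:1][C@@H:2]([N:11]=[N:8]1)[CH2:6][C@H:3]2C(=O)C(F)(F)F`.

Which bonds are involved? Two bonds form, C4-C3 and C2-C6. C3-C6 drops to a single bond, and N5-N1 and N8-N11 each rise to a double bond. The one change in the structure stands directly on C3, an atom that gains a bond.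

What might the group do to the barrier? The forecaster reasoned that a ring with four nitrogens would accept electron density from the alkene. It reasoned that the trifluoroacetyl group should make the alkene a poorer donor and weaken that interaction. It also expected the conjugated alkene to pay a distortion cost that the hydrogen member would escape. It thought a reverse channel, with the ring as donor, might offset part of this loss; it judged that offset to be small. The forecaster expected the hydrogen member to have the lower barrier. It also guessed a size for the gap between the two barriers.

Now the energies. Energies are given in electronic energy at ωB97M-V/def2-TZVP//B3LYP-D3(BJ)/def2-SVP in the gas phase, unless something else is named, and a barrier is counted from the separated molecules. The blind forecast that the hydrogen member would have the lower barrier holds: the barrier in electronic energy above the separated molecules at ωB97M-V/def2-TZVP//B3LYP-D3(BJ)/def2-SVP in the gas phase for the hydrogen member, 12.3 kcal/mol, is lower than that for the trifluoroacetyl member, 15.3 kcal/mol. On the size of the gap, the blind forecast of 3.0 kcal/mol for the gap by which the hydrogen member would lie below the other, both barriers taken in electronic energy above the separated molecules at ωB97M-V/def2-TZVP//B3LYP-D3(BJ)/def2-SVP in the gas phase, came out exactly right, which counts as a hit. Set member against member, the barrier in electronic energy above the separated molecules at ωB97M-V/def2-TZVP//B3LYP-D3(BJ)/def2-SVP in the gas phase of the trifluoroacetyl member lies 3.0 kcal/mol above that of the hydrogen member.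

What do the two transition states look like? By bond order is meant the Wiberg bond order in the IAO basis, at B3LYP-D3(BJ)/def2-SVP. The transition state is early in both members. The transition state of the trifluoroacetyl member is s-trans: the carbonyl group on C3 has its oxygen on the side of its bond to C3 away from the double bond C3-C6.

The group stands on C3, the atom at which C4-C3 forms. The question of progress opens there. The two members are about the same in the mean share of their change in bond order that the two forming bonds have made and the share of its change in bond order that C4-C3 has made, all at the transition state.

At the other end of the alkene stands C6, where C2-C6 forms. For this bond, the share of its change in bond order that C2-C6 has made at the transition state of the hydrogen member, 38%, is smaller than that at the transition state of the trifluoroacetyl member, 47%.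

How evenly do the two forming bonds change? At the transition state of the hydrogen member, C2-C6 and C4-C3 are about equally far along. The synchronicity at the transition state of the hydrogen member, 0.97, is larger than that at the transition state of the trifluoroacetyl member, 0.82.

Where does the step end? The reaction energy in electronic energy between the separate, relaxed molecules of the two sides at ωB97M-V/def2-TZVP//B3LYP-D3(BJ)/def2-SVP in the gas phase for the hydrogen member, -27.8 kcal/mol, is lower than that for the trifluoroacetyl member, -21.0 kcal/mol.

One further pair of barriers remains. The barrier in electronic energy above the separated molecules at B3LYP-D3(BJ)/def2-SVP in the gas phase for the trifluoroacetyl member, 10.5 kcal/mol, is higher than that for the hydrogen member, 8.6 kcal/mol.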